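`COC[C@@H]1C[C@:3]2(C)[N:9]=[N:4][C@H:8]1[N:7]=[N:6]2>>COC[C@@H]1C[C:3](C)=[N:9][N:4]=[CH:8]1.[N:7]#[N:6]`

`C[C@@:3]12CC[C@@H:8]([N:4]=[N:9]1)[N:7]=[N:6]2>>C[C:3]1=[N:9][N:4]=[CH:8]CC1.[N:7]#[N:6]`

As drawn, from left to right, either reaction is a retro-Diels-Alder loss of dinitrogen from the bridged adduct of an azine and an alkene or allene.

The single change between the two reactants lies at one ring carbon: the methoxymethyl member carries a methoxymethyl group there, and the hydrogen member carries a hydrogen atom in that place. The rest of the drawing is shared, and the atom labels serve for both reactions. Each reactant is a bridged bicyclic molecule with bridgeheads C3 and C8; C3 bears a methyl group and C8 a hydrogen atom. Three bridges link these bridgeheads: one is the azo unit N4-N9, another is the azo unit N6-N7, and the remaining one is a two-carbon chain. In both reactions, C3-N6 breaks and N7-C8 breaks. C3-N9 rises to a double bond, C8-N4 rises to a double bond, N4-N9 drops to a single bond, and N6-N7 rises to a triple bond. The changed group sits on the chain carbon bonded directly to C8, next to an atom that loses a bond; the methylene carbon of the chain joins that carbon to C3. The products are dinitrogen, made of N6 and N7, and a six-membered ring of C3, N9, N4, C8 and the two chain carbons, which still holds the changed group on its carbon.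

Electronic energy and the gas phase apply to every barrier here; no lower barrier is named where the two lie within 1.0 kcal/mol; the two barriers have the same kind of zero: the reactant at its lowest located minimum; the geometries come from B3LYP-D3(BJ)/def2-SVP for both levels.

At B3LYP-D3(BJ)/def2-SVP the barrier is 10.8 kcal/mol for the methoxymethyl member and 9.8 kcal/mol for the hydrogen member; with 1.0 kcal/mol between the two, the barriers are too close to call.

At ωB97M-V/def2-TZVP the calculation gives 14.0 kcal/mol for the methoxymethyl member and 12.9 kcal/mol for the hydrogen member, a gap of 1.1 kcal/mol with the hydrogen member as the lower.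

The change from B3LYP-D3(BJ)/def2-SVP to ωB97M-V/def2-TZVP moves the methoxymethyl member's barrier by +3.2 kcal/mol and the hydrogen member's by +3.1 kcal/mol: the gap (the hydrogen member's barrier less the methoxymethyl member's) goes from -1.0 kcal/mol to -1.1 kcal/mol and so moves by 0.1 kcal/mol.

Over 416 counted pairs, made of 385 reactions of this class, the same change of level moves a barrier by 3.4 kcal/mol in the median and a pair's gap by 0.2 kcal/mol, sizes without sign; eight of ten gaps move by 0.4 kcal/mol or less; the order that is called at B3LYP-D3(BJ)/def2-SVP, in 71 pairs, stands at ωB97M-V/def2-TZVP in 56, is turned round in none and is too close to call in 15; the class's count takes in this pair too.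

If a further pair of this class is in question, the gap at B3LYP-D3(BJ)/def2-SVP carries over to ωB97M-V/def2-TZVP as it is, within 0.4 kcal/mol in eight cases of ten; a barrier by itself moves by 3.4 kcal/mol in the median, at least twice as far as a gap (0.2 kcal/mol); what is counted is what the change of level does to a pair's gap, not the error of either level.

The gap of this pair moves by 0.1 kcal/mol, which lies within the 0.4 kcal/mol that covers eight cases of ten; at B3LYP-D3(BJ)/def2-SVP the two are too close to call; at ωB97M-V/def2-TZVP the hydrogen member has the lower barrier.

How often such an estimate holds was counted on some computed cases of the class; for further cases it may hold less often.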